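`COC(=O)[C:2]1=[C:9](c2ccco2)[C@@H:7]2O[C@H:6]1[CH:3]=[CH:8]2`

Which bonds have to be made and broken at C2, C9, C6 and C7 in `COC(=O)[C:2]1=[C:9](c2ccco2)[C@@H:7]2O[C@H:6]1[CH:3]=[CH:8]2>>COC(=O)[C:2]#[C:9]c1ccco1.o1[cH:7][cH:8][cH:3][cH:6]1`?

As drawn, from left to right, this step is a retro-Diels-Alder loss of an alkyne from a 7-oxanorbornadiene to a furan.

The bonds to break are C7-C9 and C6-C2. They join C2 and C9 on one side to C7 and C6 on the other. No two atoms that are unbonded in the reactant become bonded on the product side: what is new there is an added bond between atoms already joined.

The reactant is a bicycle, a six-membered carbon ring with a bridge of one oxygen across it. That ring runs through C2, C9, C7, C8, C3 and C6, and the oxygen joins C6 to C7. The double bonds of the ring are C2-C9 and C8-C3. C2 carries the methyl ester group, and C9 carries a furyl ring, bound through the carbon next to that ring's oxygen. C6, C7, C3 and C8 each carry one hydrogen.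

On the product side stand two molecules. One is the alkyne, in which C2-C9 is a triple bond between the ester-bearing carbon and the furyl-bearing carbon. The other is unsubstituted furan, a five-membered ring of one oxygen and four carbons. Its ring runs from the oxygen through C7, C8, C3 and C6 and back to the oxygen. C7-C8 rises to a double bond, C3-C6 rises to a double bond, and C8-C3 drops to a single bond. C6 and C7 each have three neighbours in furan, where each has four in the reactant. C2 and C9 each have two neighbours in the alkyne, where each has three in the reactant.

The two levels differ in how the energy is computed, not in the structures: the geometries are those of B3LYP-D3(BJ)/def2-SVP; electronic energies in the gas phase are used throughout; a reaction energy is the difference between the separate, relaxed molecules of the two sides.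

This step's reaction energy is 23.2 kcal/mol at B3LYP-D3(BJ)/def2-SVP and 17.1 kcal/mol at B3LYP-D3(BJ)/def2-TZVP; the shift is -6.1 kcal/mol.

For this class (242 counted steps), the shift has its median at -4.5 kcal/mol; -6.1 kcal/mol to -3.8 kcal/mol holds eight of ten; this step is among those counted and lies at the lower end of that span.

As to a further step of the class, the estimate of the reaction energy at B3LYP-D3(BJ)/def2-TZVP is the value at B3LYP-D3(BJ)/def2-SVP less 4.5 kcal/mol; 1.6 kcal/mol is the margin, that span's farthest reach from its median; what the margin covers is the shift's spread among the counted steps, not the error of either level.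

This step by the rule: 23.2 kcal/mol less 4.5 kcal/mol comes to 18.7 kcal/mol; at B3LYP-D3(BJ)/def2-TZVP the calculation gives 17.1 kcal/mol; the two values lie 1.6 kcal/mol apart, inside the margin. With the geometries unchanged, a better level, ωB97M-V/def2-TZVP, gives this step a reaction energy of +24.2 kcal/mol.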